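I start with what is drawn. The reactant is `C[C:2](C)=[CH:6]/[CH:5]=[CH:1]/O`. C2 carries two methyl groups. C1 carries a hydroxyl group and one hydrogen. Between them sit C6 and C5, each with one hydrogen. So the chain runs from C2 through C6 and C5 to C1, two double bonds with a single bond in the middle.

The product is `C[C:2]1(C)[CH:6]=[CH:5][CH:1]1O`. Now I read off the changes. C2-C1 forms, and that closes a ring of four atoms. C2-C6 drops to a single bond. C6-C5 rises to a double bond. C1-C5 drops to a single bond. Four bonds change, and all four lie in the new ring. In the ring, C2 has four carbon neighbours, and the hydroxyl group stays on C1.

What would one expect from the structures alone? The forecaster reasoned that four pi electrons shift in a single motion of the two chain ends. It reasoned that no intermediate should appear, so the path should run in one stage. The forecaster judged the closure to be endothermic. It reasoned that the new bond would have to be close to complete at the top, so the transition state should be late. For the height, the forecaster assumed a typical closure barrier of a simple diene. It expected the two methyl groups to push that value up somewhat, and it expected the hydroxyl group to pull it down somewhat.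

Now I walk the path. I need conventions before any number. For the energies, energies are given in electronic energy at B3LYP-D3(BJ)/def2-SVP in the gas phase, unless something else is named, and a barrier is counted from the minimum at the reactant end of the path. For the bonding, bond orders are Wiberg bond orders in the IAO basis.

I watch one thing in the molecule, the gap between the two chain ends. How far apart do they stand where the bond changes start? The calculation gives the answer: 1% into the stretch of the path in which the bonds change, the electronic energy at B3LYP-D3(BJ)/def2-SVP in the gas phase stands at 27.8 kcal/mol above the minimum at the reactant end of the path; C2-C1 is 2.52 Å long (bond order 0.13).

Next I want the top. Where does it lie? In the calculation, the transition state comes at 46% of the stretch of the path in which the bonds change. On the position: the blind forecast that the transition state would be late does not hold: judged by how far the bond changes have come, the transition state is central.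

How high is the top? The calculation gives a 40.0 kcal/mol barrier in electronic energy above the minimum at the reactant end of the path at B3LYP-D3(BJ)/def2-SVP in the gas phase. On the same geometries, a second method gives a 39.6 kcal/mol barrier in electronic energy above the minimum at the reactant end of the path at ωB97M-V/def2-TZVP//B3LYP-D3(BJ)/def2-SVP in the gas phase. On the height: the blind forecast of 42.0 kcal/mol for the barrier in electronic energy above the minimum at the reactant end of the path at B3LYP-D3(BJ)/def2-SVP in the gas phase came out 2.0 kcal/mol too high, which counts as a hit.

Now the far end. What does the new ring bond look like there, and where does the energy stand? The calculation gives this much: 99% into the stretch of the path in which the bonds change, the electronic energy at B3LYP-D3(BJ)/def2-SVP in the gas phase stands at 21.7 kcal/mol above the minimum at the reactant end of the path; C2-C1 is 1.70 Å long (bond order 0.87).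

One question is left, the shape of the path. On that, the blind forecast that the path would run in one stage holds: along the path the bonds change in one stage.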